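A: Start with the drawing, `C[C@@H]1C[C@@H]1[C@@H:6](C)[OH:5]`. C6 carries four things: a methyl group, the methyl-substituted cyclopropane ring, the hydrogen H6 and the oxygen O5. O5 in turn carries H5. The three-membered ring takes no part in the bond changes.

B: And the products?

A: The ketone `C[C:6](=[O:5])[C@H]1C[C@H]1C` and a hydrogen molecule, `[H][H]`. C6-H6 breaks, O5-H5 breaks, and H6-H5 forms. C6-O5 rises to a double bond. The reacting atoms H6, C6, O5 and H5 make up a ring of four atoms at the transition state.

B: What would one say from the structures alone?

A: A forecaster who saw only the structures expected the barrier to be very costly. The forecaster reasoned that both hydrogens must be brought side by side across the carbon-oxygen bond in a four-center arrangement. It reasoned that the new bond between the hydrogens would have to develop while both old bonds are only partly broken.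

B: And the sequence of the two breaking bonds?

A: The forecaster argued that the bond from oxygen to hydrogen is the stronger and more polar one. It expected the bond from carbon to hydrogen to stretch before that, so that it could supply a hydride-like partner for the hydroxyl hydrogen to capture.

B: Where did it put the transition state?

A: The forecaster thought the product pair would lie high above the alcohol, and it therefore expected a late transition state. It also expected a single stage without a hidden intermediate.

B: Then walk the path. Conventions, please.

A: For the energies, what follows is electronic energy at B3LYP-D3(BJ)/def2-SVP in the gas phase wherever nothing else is named, with each barrier counted from the minimum at the reactant end of the path. For the bonds, the bond orders are of Wiberg's kind, in the IAO basis.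

B: Look at the three bonds to hydrogen near the start of the stretch.

A: The calculation gives that at 4% of the stretch of the path in which the bonds change the electronic energy at B3LYP-D3(BJ)/def2-SVP in the gas phase is 39.9 kcal/mol above the minimum at the reactant end of the path, with H6-H5 at 1.46 Å (bond order 0.01), C6-H6 at 1.27 Å (0.87), O5-H5 at 0.99 Å (0.77).

B: Where is the top?

A: According to the calculation, the transition state lies at 47% of the stretch of the path in which the bonds change. The climb comes out as an 87.2 kcal/mol barrier in electronic energy above the minimum at the reactant end of the path at B3LYP-D3(BJ)/def2-SVP in the gas phase. A second level on the same geometry gives an 89.8 kcal/mol barrier in electronic energy above the minimum at the reactant end of the path at ωB97M-V/def2-TZVP//B3LYP-D3(BJ)/def2-SVP in the gas phase.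

B: So, on the height?

A: On the height: the blind forecast of 82.0 kcal/mol for the barrier in electronic energy above the minimum at the reactant end of the path at B3LYP-D3(BJ)/def2-SVP in the gas phase came out 5.2 kcal/mol too low.

B: And on the position of the top?

A: On the position: the blind forecast that the transition state would be late does not hold: judged by how far the bond changes have come, the transition state is central.

B: How do the three bonds compare at the top?

A: The calculation finds that at the transition state, C6-H6 is further along than H6-H5, and at the transition state, O5-H5 is further along than H6-H5.

B: What about the two breaking bonds against each other?

A: On the sequence: the blind forecast that C6-H6 would change before O5-H5 along the path stays open: the calculation does not settle it.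

B: Does the path pause anywhere?

A: On the shape of the path: the forecast that the path would run in one stage holds: along the path the bonds change in one stage.

B: Finish on the product side. Look at the distance between the two hydrogens and at how far each stands from its old partner.

A: Near the end, the calculation gives that at 90% of the stretch of the path in which the bonds change the electronic energy at B3LYP-D3(BJ)/def2-SVP in the gas phase is 55.5 kcal/mol above the minimum at the reactant end of the path, with H6-H5 at 0.77 Å (bond order 0.80), C6-H6 at 1.84 Å (0.04), O5-H5 at 1.78 Å (0.01).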